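Exam question: in the step below, which bonds change between which atoms, and how high is its barrier? As drawn, the step is `F[B-:4](F)([CH2:8][CH:5]=[CH2:3])[N+:1](Cc1cccc(Cl)c1)=[CH2:9]>>F[B:4](F)[N:1](Cc1cccc(Cl)c1)[CH2:9][CH2:3][CH:5]=[CH2:8]`. The step drawn here, read from left to right, is a transfer of the allyl group from boron to the imine carbon within the adduct of an allylborane with an imine, over a ring of six, giving an aminoborane.

Boron B4 carries two fluorines and the allyl group, and it is also bonded to N1. The allyl group is attached through its methylene C8; C5 is its middle carbon, with one hydrogen, and C3 is its unsubstituted methylene end, double-bonded to C5. B4 bears the formal negative charge and N1 the formal positive charge. N1 also carries a benzyl group, whose ring has a chlorine meta to the benzylic methylene, and it is double-bonded to C9, an unsubstituted methylene end.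

The new bond is C3-C9, which forms between the two methylene ends. C8-B4 breaks, and the allyl group is lost from boron. C3-C5 drops to a single bond, and C5-C8 rises to a double bond. N1-C9 drops to a single bond. At the saddle point, the six atoms N1, C9, C3, C5, C8 and B4 form a ring in the chair shape. In the product `[CH2:8]=[CH:5][CH2:3][CH2:9][N:1](Cc1cccc(Cl)c1)[B:4](F)F` the formal charges are gone, B4 has three neighbours, the two fluorines and N1, and C8 is the methylene end of the new double bond.

In the steps of this class one molecule passes through the saddle point; either barrier is a height above the reactant at its lowest located minimum; energies, harmonic frequencies and geometries are from B3LYP-D3(BJ)/def2-SVP, the gas ideal, 1 atm, 298.15 K. A free energy of activation holds more than the electronic barrier: the changes in zero-point energy and thermal enthalpy, and the entropy change times minus the temperature. This step's barrier is 5.9 kcal/mol in electronic energy and 7.5 kcal/mol in free energy: a correction of +1.6 kcal/mol. One molecule keeps its translation and nearly all its rotation: the entropy term alone comes to +1.9 kcal/mol. 192 steps counted for the class: a median correction of +1.6 kcal/mol, four in five between +1.0 kcal/mol and +2.4 kcal/mol; this step's correction lies inside that range. An estimate for a further step of the class: its electronic barrier and 1.6 kcal/mol on top, give or take 0.8 kcal/mol; at least four counted steps in five bear that out. Here: 5.9 kcal/mol plus 1.6 kcal/mol makes 7.5 kcal/mol, against 7.5 kcal/mol computed: 0.0 kcal/mol apart, inside the margin.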